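How do boron and chlorine get added across this triple bond?

Begin with the bonds that must be made and broken, read straight off the drawing: `c1ccc(CC[C:5]#[CH:9])cc1.C[B:7](C)[Cl:6]>>C[B:7](C)/[CH:9]=[C:5](/CCc1ccccc1)[Cl:6]`. C9-B7 forms, C5-Cl6 forms, and B7-Cl6 breaks. The step drawn here, read from left to right, is a haloboration of an alkyne, boron and the halogen adding to one side over four centres. Partner A is `[CH:9]#[C:5]CCc1ccccc1`, which bears C5 and C9, and partner B is `C[B:7](C)[Cl:6]`, which bears Cl6 and B7.

Now look around the reacting atoms. C9 carries one hydrogen, C5 carries the chain that runs through two methylene groups to the phenyl ring, and B7 carries two methyl groups. C5 and C9 share a triple bond on the left of the drawing and a double bond on the right.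

That leaves several open questions. Which partner gives electrons to the other? Do the two new bonds grow in step? How high is the climb, and where does the step end?

Take the electrons, and look at the frontier orbitals: the gap from the HOMO of partner A to the LUMO of partner B at B3LYP-D3(BJ)/def2-SVP, 6.0 eV, is smaller than the gap from the HOMO of partner B to the LUMO of partner A at B3LYP-D3(BJ)/def2-SVP, 7.6 eV. For the next part, charges are IAO charges and bond orders are Wiberg bond orders in the IAO basis, at B3LYP-D3(BJ)/def2-SVP. Partner A has given up 0.35 e of charge at the transition state. For the carbon that is to receive the chlorine, compare C5 with a charge of -0.01 e at the reactant end of the path and C5 with a charge of 0.21 e at the transition state.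

Next, the geometry of the saddle point, which has 1.69 Å for C9-B7 and 2.52 Å for C5-Cl6 and 2.03 Å for B7-Cl6. Set these beside B7-Cl6 measuring 1.80 Å at the reactant end of the path and C9-B7 measuring 1.56 Å at the product end of the path, with C5-Cl6 measuring 1.77 Å.

How far has each bond come? C9-B7 has covered 65% of the way to its product bond order at the transition state, while C5-Cl6 has covered 20% of the way to its product bond order. As for the breaking bond, B7-Cl6 is further along than C5-Cl6 at the transition state. On average the three forming and breaking bonds stand at 41% of their change in bond order at the transition state, and the transition state is central.

Now for the energies. Unless the sentence names something else, read every energy as electronic energy at ωB97M-V/def2-TZVP on geometries from B3LYP-D3(BJ)/def2-SVP in the gas phase and every barrier as measured from the separated molecules. Computed this way, the climb comes out as a 12.0 kcal/mol barrier in electronic energy above the separated molecules at ωB97M-V/def2-TZVP//B3LYP-D3(BJ)/def2-SVP in the gas phase. As for where the step ends, the calculation gives a -14.3 kcal/mol reaction energy in electronic energy between the separate, relaxed molecules of the two sides at ωB97M-V/def2-TZVP//B3LYP-D3(BJ)/def2-SVP in the gas phase.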